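I begin with the drawing: `CC(C)/[CH:8]=[S+:5]/[O-:2].CC[C:3]#[CH:7]>>CC[C:3]1=[CH:7][C@@H:8](C(C)C)[S:5][O:2]1`. C8 carries an isopropyl group and one hydrogen. S5 is bonded to both C8 and O2. At the other partner, C3 carries an ethyl group and C7 carries one hydrogen. I note that C3 and C7 are joined by a triple bond on the left side and by a double bond on the right side.

The step drawn here, read from left to right, is a 1,3-dipolar cycloaddition of a sulfine (a thiocarbonyl oxide) to an alkyne.

I list the changes. Two bonds form: C8-C7 and O2-C3. C8-S5 drops to a single bond. The atoms O2, C3, C7, C8 and S5 make up the ring of the drawn product. At the saddle point, the reacting atoms form a ring of five atoms. That saddle point and the minima on both sides were optimised at B3LYP-D3(BJ)/def2-SVP. Every other level here is a single point on those structures.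

So I have two questions. What does each other level do to the barrier? And how high is the barrier at each level?

I need the convention in place now: energies are given in electronic energy at B3LYP-D3(BJ)/def2-SVP in the gas phase, unless something else is named, and a barrier is counted from the separated molecules.

I settle on an order, one functional after another, one basis set after another. I open with this shift: in electronic energy in the gas phase, the change from B3LYP-D3(BJ)/def2-SVP to B3LYP/def2-SVP//B3LYP-D3(BJ)/def2-SVP raises the barrier, counted from the separated molecules, by 7.2 kcal/mol. The next two levels share a functional and differ in basis set. For the first of them, in electronic energy in the gas phase, the change from B3LYP-D3(BJ)/def2-SVP to M06-2X/6-31G(d)//B3LYP-D3(BJ)/def2-SVP raises the barrier, counted from the separated molecules, by 3.1 kcal/mol. For the second, in electronic energy in the gas phase, the change from B3LYP-D3(BJ)/def2-SVP to M06-2X/6-311+G(d,p)//B3LYP-D3(BJ)/def2-SVP raises the barrier, counted from the separated molecules, by 5.2 kcal/mol. I take the next level: in electronic energy in the gas phase, the change from B3LYP-D3(BJ)/def2-SVP to PBE0-D3(BJ)/def2-TZVP//B3LYP-D3(BJ)/def2-SVP raises the barrier, counted from the separated molecules, by 6.5 kcal/mol. One level remains: in electronic energy in the gas phase, the change from B3LYP-D3(BJ)/def2-SVP to ωB97X-D/def2-TZVP//B3LYP-D3(BJ)/def2-SVP raises the barrier, counted from the separated molecules, by 12.6 kcal/mol.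

Now I want the barriers themselves, in the same order. My anchor is a 10.2 kcal/mol barrier in electronic energy above the separated molecules at B3LYP-D3(BJ)/def2-SVP in the gas phase. The calculation opens the single points with a 17.4 kcal/mol barrier in electronic energy above the separated molecules at B3LYP/def2-SVP//B3LYP-D3(BJ)/def2-SVP in the gas phase. I write down a 13.3 kcal/mol barrier in electronic energy above the separated molecules at M06-2X/6-31G(d)//B3LYP-D3(BJ)/def2-SVP in the gas phase. Beside it I put a 15.4 kcal/mol barrier in electronic energy above the separated molecules at M06-2X/6-311+G(d,p)//B3LYP-D3(BJ)/def2-SVP in the gas phase. Next comes a 16.7 kcal/mol barrier in electronic energy above the separated molecules at PBE0-D3(BJ)/def2-TZVP//B3LYP-D3(BJ)/def2-SVP in the gas phase. The series closes with a 22.8 kcal/mol barrier in electronic energy above the separated molecules at ωB97X-D/def2-TZVP//B3LYP-D3(BJ)/def2-SVP in the gas phase.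

One question is left. What separates the two ends of the step, the two starting molecules and the ring? I keep my order. I begin with a reaction energy in electronic energy between the separate, relaxed molecules of the two sides at B3LYP-D3(BJ)/def2-SVP in the gas phase that comes to -67.5 kcal/mol. Then I have a reaction energy in electronic energy between the separate, relaxed molecules of the two sides at B3LYP/def2-SVP//B3LYP-D3(BJ)/def2-SVP in the gas phase that comes to -59.7 kcal/mol. I add a reaction energy in electronic energy between the separate, relaxed molecules of the two sides at M06-2X/6-31G(d)//B3LYP-D3(BJ)/def2-SVP in the gas phase that comes to -71.3 kcal/mol. Its partner is a reaction energy in electronic energy between the separate, relaxed molecules of the two sides at M06-2X/6-311+G(d,p)//B3LYP-D3(BJ)/def2-SVP in the gas phase that comes to -64.4 kcal/mol. Next I note a reaction energy in electronic energy between the separate, relaxed molecules of the two sides at PBE0-D3(BJ)/def2-TZVP//B3LYP-D3(BJ)/def2-SVP in the gas phase that comes to -56.9 kcal/mol. I finish with a reaction energy in electronic energy between the separate, relaxed molecules of the two sides at ωB97X-D/def2-TZVP//B3LYP-D3(BJ)/def2-SVP in the gas phase that comes to -52.5 kcal/mol.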